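I start with `CS/[CH:4]=[CH:1]/[CH2:6][O:7][CH:3]=[CH2:9]` and read what sits where. C4 carries a methylthio group and is double-bonded to C1. C1 is joined to the methylene carbon C6. C6 hangs on the ether oxygen O7. O7 is bonded to C3, and C3 is double-bonded to the terminal methylene carbon C9. I count the chain from C4 through C1, C6, O7 and C3 to C9. Six atoms, a double bond at each end, a single carbon-oxygen bond in the middle.

Now the product, `CS[C@H:4]([CH2:9][CH:3]=[O:7])[CH:1]=[CH2:6]`. C9-C4 forms. O7-C6 breaks. C3-O7 rises to a double bond, and that gives the aldehyde. C6-C1 rises to a double bond, and that gives the new vinyl group. C9-C3 drops to a single bond. C1-C4 drops to a single bond. C4 keeps its sulfur substituent and becomes a stereocentre. I commit to that bookkeeping: one bond made, one bond lost, four bonds changed in order, all in the same step.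

What does the saddle point look like? In the optimised structure the reacting atoms form a ring of six atoms, and its shape is a chair. That geometry, and the minima on both sides of it, were found at B3LYP-D3(BJ)/def2-SVP. The other levels are single points on those structures.

Now I need energies, and a convention for them: unless something else is named, an energy here is an electronic energy at B3LYP-D3(BJ)/def2-SVP in the gas phase, and a barrier is counted from the reactant at its lowest located minimum.

How high is the barrier at the geometry's own level? The calculation finds a 27.2 kcal/mol barrier in electronic energy above the reactant at its lowest located minimum at B3LYP-D3(BJ)/def2-SVP in the gas phase. And what is released? The same calculation has a reaction energy in electronic energy between the separate, relaxed molecules of the two sides at B3LYP-D3(BJ)/def2-SVP in the gas phase that comes to -15.5 kcal/mol.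

What do the other levels give for this one saddle point? I take them one by one. Next comes a 34.4 kcal/mol barrier in electronic energy above the reactant at its lowest located minimum at M06-2X/6-31G(d)//B3LYP-D3(BJ)/def2-SVP in the gas phase. Against the starting level, going from B3LYP-D3(BJ)/def2-SVP to M06-2X/6-31G(d)//B3LYP-D3(BJ)/def2-SVP, in electronic energy in the gas phase, raises the barrier, counted from the reactant at its lowest located minimum, by 7.2 kcal/mol. The product side here shows a reaction energy in electronic energy between the separate, relaxed molecules of the two sides at M06-2X/6-31G(d)//B3LYP-D3(BJ)/def2-SVP in the gas phase that comes to -15.2 kcal/mol.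

I move on to the triple-zeta levels. There is a 28.9 kcal/mol barrier in electronic energy above the reactant at its lowest located minimum at PBE0-D3(BJ)/def2-TZVP//B3LYP-D3(BJ)/def2-SVP in the gas phase. As for the shift, going from B3LYP-D3(BJ)/def2-SVP to PBE0-D3(BJ)/def2-TZVP//B3LYP-D3(BJ)/def2-SVP, in electronic energy in the gas phase, raises the barrier, counted from the reactant at its lowest located minimum, by 1.7 kcal/mol. With it goes a reaction energy in electronic energy between the separate, relaxed molecules of the two sides at PBE0-D3(BJ)/def2-TZVP//B3LYP-D3(BJ)/def2-SVP in the gas phase that comes to -15.3 kcal/mol.

One level remains. It yields a 33.2 kcal/mol barrier in electronic energy above the reactant at its lowest located minimum at ωB97X-D/def2-TZVP//B3LYP-D3(BJ)/def2-SVP in the gas phase. Its product side has a reaction energy in electronic energy between the separate, relaxed molecules of the two sides at ωB97X-D/def2-TZVP//B3LYP-D3(BJ)/def2-SVP in the gas phase that comes to -15.8 kcal/mol. For the shift, going from B3LYP-D3(BJ)/def2-SVP to ωB97X-D/def2-TZVP//B3LYP-D3(BJ)/def2-SVP, in electronic energy in the gas phase, raises the barrier, counted from the reactant at its lowest located minimum, by 6.0 kcal/mol.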